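`CC(=O)O/[CH:5]=[CH:8]/[O:7][CH2:2][C:6]#[CH:4]`

What sits on the reacting atoms? C5 carries the oxygen of an ester group and is double-bonded to C8. C8 carries O7, O7 carries the methylene carbon C2, and C2 is joined to C6. C6 is triple-bonded to the terminal carbon C4. Check that against the drawing: `CC(=O)O/[CH:5]=[CH:8]/[O:7][CH2:2][C:6]#[CH:4]>>CC(=O)O[C@H:5]([CH:4]=[C:6]=[CH2:2])[CH:8]=[O:7]`.

What must change, by the drawing alone? C5-C4 forms and O7-C2 breaks. C8-O7 rises to a double bond, C5-C8 drops to a single bond, and C4, C6 and C2 end up as an allene. The step drawn here, read from left to right, is a propargyl Claisen-type [3,3]-sigmatropic rearrangement to an allene.

What could one claim from the structures alone? The forecaster reasoned that the path would have no intermediate and would run over a single transition state. It thought the ester oxygen on C5 should have a small effect on the barrier. It argued that C4 would have to move away from its linear shape, and that this cost should keep the barrier in the range of related ether rearrangements. The forecaster judged O7-C2 to be weaker and more polar than the bond being made. It expected O7-C2 to change ahead of C5-C4. The forecaster reasoned that the transition state would then sit midway in overall progress.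

Those are claims, so on to the calculation. Unless something else is named, an energy here is an electronic energy at B3LYP-D3(BJ)/def2-SVP in the gas phase, and a barrier is counted from the minimum at the reactant end of the path. By bond order is meant the Wiberg bond order in the IAO basis, by charge the IAO charge.

How far apart are C5 and C4, and how much of O7-C2 is left? At 3% of the stretch of the path in which the bonds change the electronic energy at B3LYP-D3(BJ)/def2-SVP in the gas phase is 12.3 kcal/mol above the minimum at the reactant end of the path, with C5-C4 at 2.63 Å (bond order 0.04), O7-C2 at 1.47 Å (0.88).

Where does the transition state lie? The transition state lies at 40% of the stretch of the path in which the bonds change.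

What do C5-C4 and O7-C2 look like there? At 40% of the stretch of the path in which the bonds change the electronic energy at B3LYP-D3(BJ)/def2-SVP in the gas phase is 23.8 kcal/mol above the minimum at the reactant end of the path, with C5-C4 at 2.26 Å (bond order 0.29), O7-C2 at 1.86 Å (0.48).

And is one level enough for the height of that saddle? A second calculation gives a 28.8 kcal/mol barrier in electronic energy above the minimum at the reactant end of the path at ωB97M-V/def2-TZVP//B3LYP-D3(BJ)/def2-SVP in the gas phase. The path's own energies give a 23.8 kcal/mol barrier in electronic energy above the minimum at the reactant end of the path at B3LYP-D3(BJ)/def2-SVP in the gas phase. The blind forecast of 29.0 kcal/mol for the barrier in electronic energy above the minimum at the reactant end of the path at B3LYP-D3(BJ)/def2-SVP in the gas phase lies 5.2 kcal/mol over the calculated value.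

On position along the path: the blind forecast that the transition state would be central does not hold: judged by how far the bond changes have come, the transition state is early. Concerning O7-C2 and C5-C4, the forecast that O7-C2 would change before C5-C4 along the path has the numbers leaning for it: they put O7-C2 ahead, though not by enough on every measure for a firm call.

Is there any pause in the bond changes? The forecast that the path would run in one stage holds: along the path the bonds change in one stage.

What remains? At 40% of the stretch of the path in which the bonds change the path is not yet at its end: the energy there lies 48.5 kcal/mol above the minimum at the product end of the path. The step has a reaction energy of -24.7 kcal/mol in electronic energy between the minima at the two ends of the path at B3LYP-D3(BJ)/def2-SVP in the gas phase.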